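Which way round can `C=[N+]=[N-]` add to `C=C(C)SC`, and how high is the barrier each way?

Let us begin with what the drawings tell us. In `CS[C:5](C)=[CH2:2]` the double bond joins C5 and C2. C5 carries a methylthio group and a methyl group, while C2 is a bare methylene end. In `[CH2:7]=[N+:3]=[N-:9]` the chain runs from C7 through N3 to N9: C7 is a methylene carbon, N3 bears the formal positive charge and N9 the formal negative one.

Each end of that chain must find a partner, and there are two ways to pair them. In the substituted carbon at nitrogen path, C7-C2 forms and N9-C5 forms, giving `CS[C@:5]1(C)[CH2:2][CH2:7][N:3]=[N:9]1`. In the substituted carbon at carbon path, C7-C5 forms and N9-C2 forms, giving `CS[C:5]1(C)[CH2:7][N:3]=[N:9][CH2:2]1`. Each product is a ring of five atoms with the two nitrogens doubly bonded to each other. In both paths C7-N3 drops to a single bond, and the old double bond between C5 and C2 drops to a single bond too.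

What would one expect from these structures alone? The forecaster reasoned that C7 would come in closer than N9 and that forming C7-C5 would meet the larger repulsion from the methyl and methylthio groups. The forecaster argued that N9 should close onto C5 and that C5 could then carry partial positive character stabilised by the sulfur lone pair. The forecaster expected that the substituted carbon at nitrogen path would have the lower barrier. It guessed a size for the gap between the two barriers as well.

One convention comes before the energies: barriers are counted from the separated molecules; unless something else is named they are given in electronic energy, in the gas phase, at ωB97M-V/def2-TZVP//B3LYP-D3(BJ)/def2-SVP. Direction first: the blind forecast that the substituted carbon at nitrogen path would have the lower barrier holds: the barrier in electronic energy above the separated molecules at ωB97M-V/def2-TZVP//B3LYP-D3(BJ)/def2-SVP in the gas phase on the substituted carbon at carbon path, 18.0 kcal/mol, is higher than that on the substituted carbon at nitrogen path, 16.6 kcal/mol. The blind forecast of 3.0 kcal/mol for the gap by which the substituted carbon at nitrogen path would lie below the other, both barriers taken in electronic energy above the separated molecules at ωB97M-V/def2-TZVP//B3LYP-D3(BJ)/def2-SVP in the gas phase, came out 1.6 kcal/mol too large, which counts as a hit.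

Now we can walk each path to its saddle point. By bond order is meant the Wiberg bond order in the IAO basis, by charge the IAO charge, at B3LYP-D3(BJ)/def2-SVP. At each transition state the reacting atoms form a ring of five atoms. The optimised structures have 2.20 Å for C7-C2 and 2.40 Å for N9-C5 at the transition state of the substituted carbon at nitrogen path, and 2.23 Å for C7-C5 and 2.25 Å for N9-C2 at the transition state of the substituted carbon at carbon path. At the transition state of the substituted carbon at carbon path, C7-C5 and N9-C2 are about equally far along. As for where the saddle points sit along the reaction, the transition state is early in both paths.

Back to your question of which way round. The barrier in electronic energy above the separated molecules at ωB97M-V/def2-TZVP//B3LYP-D3(BJ)/def2-SVP in the gas phase of the substituted carbon at nitrogen path lies 1.4 kcal/mol below that of the substituted carbon at carbon path. In the calculation, the substituted carbon at nitrogen path is favoured over the substituted carbon at carbon path, of the paths computed. Turning to the products, the reaction energy in electronic energy between the separate, relaxed molecules of the two sides at ωB97M-V/def2-TZVP//B3LYP-D3(BJ)/def2-SVP in the gas phase on the substituted carbon at carbon path, -36.4 kcal/mol, is higher than that on the substituted carbon at nitrogen path, -40.0 kcal/mol. Two further barrier values belong beside these: the barrier in electronic energy above the separated molecules at B3LYP-D3(BJ)/def2-SVP in the gas phase on the substituted carbon at carbon path, 14.4 kcal/mol, is higher than that on the substituted carbon at nitrogen path, 12.3 kcal/mol.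

Last come the charges at the two saddle points. Start with the carbon end of the chain: the charge on C7 at the transition state of the substituted carbon at carbon path, -0.28 e, and that at the transition state of the substituted carbon at nitrogen path, -0.27 e, are about the same. At the nitrogen end, the charge on N9 at the transition state of the substituted carbon at nitrogen path, -0.12 e, is more negative than that at the transition state of the substituted carbon at carbon path, -0.08 e. Does the charge on N9 go along with the barrier here?

In this pair the lower barrier in electronic energy above the separated molecules at ωB97M-V/def2-TZVP//B3LYP-D3(BJ)/def2-SVP in the gas phase goes with the more negative charge on N9 at the transition state.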